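The nitrone `CC/[CH:4]=[N+:6](/C)[O-:5]` has an ethyl group and one hydrogen on C4, a methyl group on N6, and O5 bound to N6 alone. The formal positive charge stands on N6 and the negative one on O5. Its partner `C=CC[CH:7]=[CH2:8]` has an allyl chain on C7, while C8 is a bare methylene end.

What can these two molecules make? C4 and O5 each need one alkene carbon, and there are two ways to pair them. One pairing, drawn as `CC/[CH:4]=[N+:6](/C)[O-:5].C=CC[CH:7]=[CH2:8]>>C=CC[C@@H:7]1[O:5][N:6](C)[C@H:4](CC)[CH2:8]1`, forms C4-C8 and O5-C7, with the substituted carbon at oxygen. The other pairing, drawn as `CC/[CH:4]=[N+:6](/C)[O-:5].C=CC[CH:7]=[CH2:8]>>C=CC[C@@H:7]1[C@H:4](CC)[N:6](C)[O:5][CH2:8]1`, forms C4-C7 and O5-C8, with the substituted carbon at carbon. Each pairing goes by two names, exo and endo, which makes four paths from the same starting molecules. On all four, the reacting atoms form a ring of five atoms at the transition state.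

Which of the four should have the smallest barrier? The forecaster reasoned that the ethyl-bearing C4 would prefer the bare C8 and that the small O5 would prefer the substituted C7. It reasoned that this pairing would keep the ethyl and allyl groups apart and give the better orbital overlap. The forecaster expected that both paths with the substituted carbon at oxygen would lie below both paths with it at carbon. It reasoned that the endo arrangement would only add contact with the nitrogen methyl, so exo should lie slightly below endo in each pairing. The forecaster expected that the endo substituted carbon at carbon path would have the highest barrier of the four.

The setting, unless another is named: electronic energy, ωB97M-V/def2-TZVP//B3LYP-D3(BJ)/def2-SVP, the gas phase, with a barrier measured from the separated molecules. The blind forecast that the barriers would rise in the order the exo substituted carbon at oxygen path, the endo substituted carbon at oxygen path, the exo substituted carbon at carbon path and the endo substituted carbon at carbon path does not hold: in rising order of the barrier in electronic energy above the separated molecules at ωB97M-V/def2-TZVP//B3LYP-D3(BJ)/def2-SVP in the gas phase: the exo substituted carbon at oxygen path, 13.0 kcal/mol; the endo substituted carbon at oxygen path, 15.1 kcal/mol, and the endo substituted carbon at carbon path, 15.6 kcal/mol, about the same; the exo substituted carbon at carbon path, 16.9 kcal/mol.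

Next come the transition states themselves. Bond orders are Wiberg bond orders in the IAO basis and charges are IAO charges, at B3LYP-D3(BJ)/def2-SVP. The optimised exo structures show lengths of 2.17 Å for C4-C8 and 2.16 Å for O5-C7 at the transition state of the exo substituted carbon at oxygen path, and lengths of 2.18 Å for C4-C7 and 2.11 Å for O5-C8 at the transition state of the exo substituted carbon at carbon path. The endo structures come to lengths of 2.15 Å for C4-C7 and 2.11 Å for O5-C8 at the transition state of the endo substituted carbon at carbon path, and lengths of 2.17 Å for C4-C8 and 2.16 Å for O5-C7 at the transition state of the endo substituted carbon at oxygen path.

Where on the path do these saddle points stand? The transition state of the exo substituted carbon at oxygen path is early, and the transition state of the exo substituted carbon at carbon path is central. The transition state of the endo substituted carbon at carbon path is central, and the transition state of the endo substituted carbon at oxygen path is early. Within the exo structure of the other pairing, C4-C7 and O5-C8 are about equally far along at the transition state of the exo substituted carbon at carbon path.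

Now take the two paths that share C4-C8 and O5-C7. Between them, the barrier in electronic energy above the separated molecules at ωB97M-V/def2-TZVP//B3LYP-D3(BJ)/def2-SVP in the gas phase of the endo substituted carbon at oxygen path lies 2.1 kcal/mol above that of the exo substituted carbon at oxygen path. The exo substituted carbon at oxygen path is favoured over the endo substituted carbon at oxygen path, of the paths computed.

The charges at the transition states come next. In rising order of the charge on O5 at the transition state: the endo substituted carbon at oxygen path, -0.46 e, and the exo substituted carbon at oxygen path, -0.46 e, about the same; the endo substituted carbon at carbon path, -0.43 e, and the exo substituted carbon at carbon path, -0.43 e, about the same. The alkene carbons carry -0.33 e on C8 at the transition state of the exo substituted carbon at oxygen path and -0.07 e on C7. Across the other pairing stand -0.17 e on C7 at the transition state of the exo substituted carbon at carbon path and -0.23 e on C8.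

Does the charge on O5 at the transition state go along with the barrier?

Among the four paths, in every pair that differs in both, the lower barrier in electronic energy above the separated molecules at ωB97M-V/def2-TZVP//B3LYP-D3(BJ)/def2-SVP in the gas phase goes with the more negative charge on O5 at the transition state; in two further pairs the barrier differs though that charge does not.

Now the reaction energies. In rising order of the reaction energy in electronic energy between the separate, relaxed molecules of the two sides at ωB97M-V/def2-TZVP//B3LYP-D3(BJ)/def2-SVP in the gas phase: the exo substituted carbon at oxygen path, -34.7 kcal/mol, and the endo substituted carbon at oxygen path, -33.9 kcal/mol, about the same; the endo substituted carbon at carbon path, -32.0 kcal/mol; the exo substituted carbon at carbon path, -30.8 kcal/mol.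

Does the reaction energy go along with the barrier here?

Among the four paths, in every pair that differs in both, the lower barrier in electronic energy above the separated molecules at ωB97M-V/def2-TZVP//B3LYP-D3(BJ)/def2-SVP in the gas phase goes with the lower reaction energy between the separate, relaxed molecules of the two sides; in one further pair the barrier differs though the reaction energy does not.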